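`CCO[C:2]1=[CH:1][CH:9]=[CH:8][C:7](C)(C)[S:4]1>>CCO[C:2](/[CH:1]=[CH:9]\[CH:8]=[C:7](C)C)=[S:4]`

`COC(=O)C[C:2]1=[CH:1][CH:9]=[CH:8][C:7](C)(C)[S:4]1>>COC(=O)C[C:2](/[CH:1]=[CH:9]\[CH:8]=[C:7](C)C)=[S:4]`

As drawn, from left to right, either reaction is a six-electron ring opening of a 2H-thiopyran, in which the bond from sulfur to the saturated ring carbon breaks, to an open-chain thiocarbonyl compound with a cis middle double bond.

The ring and its bond changes stay the same in both reactions. Each reactant holds a six-membered ring of one sulfur atom and five carbon atoms. In this ring S4 is bonded to C2 and to C7, and C7 is the saturated carbon, carrying two methyl groups. S4-C7 breaks, and no bond forms. In the drawing, C1-C2 drops to a single bond, C8-C9 drops to a single bond, S4-C2 rises to a double bond, C7-C8 rises to a double bond and C9-C1 rises to a double bond. The one group that is changed stands on C2, next to S4, the sulfur end of the breaking bond. In the ethoxy member, an ethoxy group is joined to C2 through its oxygen. In the (methoxycarbonyl)methyl member, a methylene carbon is joined to C2 and bears a methoxycarbonyl group. Each product is an open chain running from C2 through C1, C9 and C8 to C7. S4 is the thiocarbonyl sulfur on C2, and C7 is the chain end with the two methyl groups.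

At 1.0 kcal/mol or less a gap counts as too close to call; all barriers here are electronic energies in the gas phase; either member's barrier starts from the reactant at its lowest located minimum; the energies at both levels rest on the geometries optimised at B3LYP-D3(BJ)/def2-SVP. The ethoxy member comes to a barrier of 24.4 kcal/mol at M06-2X/def2-TZVP, the (methoxycarbonyl)methyl member to one of 31.4 kcal/mol, a gap of 7.0 kcal/mol with the ethoxy member as the lower. At ωB97M-V/def2-TZVP the calculation gives 25.4 kcal/mol for the ethoxy member and 32.8 kcal/mol for the (methoxycarbonyl)methyl member, a gap of 7.4 kcal/mol with the ethoxy member as the lower. Set against M06-2X/def2-TZVP, ωB97M-V/def2-TZVP moves the ethoxy member's barrier by +1.0 kcal/mol and the (methoxycarbonyl)methyl member's by +1.4 kcal/mol: the gap (the (methoxycarbonyl)methyl member's barrier less the ethoxy member's) goes from +7.0 kcal/mol to +7.4 kcal/mol and so moves by 0.4 kcal/mol. With 263 pairs of 242 reactions of this class counted, 1.2 kcal/mol is the median size of a barrier's move and 0.2 kcal/mol that of a gap's; eight of ten gaps move by 0.4 kcal/mol or less; among the 154 pairs with a called gap at M06-2X/def2-TZVP the order is the same at ωB97M-V/def2-TZVP for 148, the other way round for none and too close to call for 6; this pair is one of those counted. If a further pair of this class is in question, the gap at M06-2X/def2-TZVP stands for the gap at ωB97M-V/def2-TZVP, give or take 0.4 kcal/mol in eight cases of ten; the barriers themselves move at least twice as far: 1.2 kcal/mol in the median against 0.2 kcal/mol; what is counted is how the change of level carries through a pair, not the error of either level. Worked on this pair: a move of 0.4 kcal/mol, within the 0.4 kcal/mol that eight of ten keep; and the order stands: the lower barrier is the ethoxy member's at M06-2X/def2-TZVP and at ωB97M-V/def2-TZVP.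

How often such an estimate holds was counted on some computed cases of the class; for further cases it may hold less often.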